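`C[N+:1]([B-:7](F)(F)[CH2:2][C:5](c1cccc(C#N)c1)=[CH2:6])=[CH2:3]`

The ring in which the bonds change has six atoms, B7, C2, C5, C6, C3 and N1, and the bond from N1 to B7 closes it. The step as drawn is `C[N+:1]([B-:7](F)(F)[CH2:2][C:5](c1cccc(C#N)c1)=[CH2:6])=[CH2:3]>>C[N:1]([B:7](F)F)[CH2:3][CH2:6][C:5](c1cccc(C#N)c1)=[CH2:2]`. As drawn, from left to right, this step is a transfer of the allyl group from boron to the imine carbon within the adduct of an allylborane with an imine, over a ring of six, giving an aminoborane.

Take the reactant around that ring. N1 carries a formal positive charge, a methyl group and a double bond to the methylene carbon C3. B7 carries a formal negative charge, two fluorines and the methylene carbon C2. C2 is joined to C5, which bears the aryl ring with its cyano group and is double-bonded to the terminal methylene carbon C6. Across the ring, one bond forms, C6-C3, and one breaks, C2-B7. In the same step, C5-C2 rises to a double bond, while C6-C5 and N1-C3 each drop to a single bond.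

This leaves several questions open. How close have C6 and C3 come at the saddle point? How far has C2-B7 stretched by then? Which of the two changes first, and how high is the climb?

Charges are IAO charges and bond orders are Wiberg bond orders in the IAO basis, at B3LYP-D3(BJ)/def2-SVP. The optimised saddle point, a chair, has lengths of 2.09 Å for C6-C3 and 1.77 Å for C2-B7 at the transition state. Its bond orders are a C6-C3 bond order of 0.43 and a C2-B7 bond order of 0.65. The two ends of the path supply the reference lengths, with C2-B7 at 1.65 Å at the reactant end of the path and C6-C3 at 1.54 Å at the product end of the path.

How far has each bond come? C6-C3 stands at 42% of its change in bond order at the transition state, and C2-B7 stands at 24% of its change in bond order. Along the path C6-C3 changes before C2-B7. The transition state is early, and the path has a single stage.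

What remains is the energy. The level is B3LYP-D3(BJ)/def2-TZVP//B3LYP-D3(BJ)/def2-SVP in the gas phase, the energies are given in electronic energy and a barrier is counted from the minimum at the reactant end of the path, unless something else is named. The calculation gives a barrier that comes to 5.7 kcal/mol above the minimum at the reactant end of the path, in electronic energy at B3LYP-D3(BJ)/def2-TZVP//B3LYP-D3(BJ)/def2-SVP in the gas phase. The step ends at a reaction energy of -23.2 kcal/mol between the minima at the two ends of the path, in electronic energy at B3LYP-D3(BJ)/def2-TZVP//B3LYP-D3(BJ)/def2-SVP in the gas phase.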